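In `CC(=O)[CH:6]=[N+:9]=[N-:8].CS/[CH:1]=[CH:2]/C>>CS[C@@H:1]1[N:8]=[N:9][C@H:6](C(C)=O)[C@H:2]1C` the bonds to be made are C6-C2 and N8-C1, and the double bonds C6-N9 and C2-C1 each drop to a single bond. The step drawn here, read from left to right, is a 1,3-dipolar cycloaddition of a diazo compound to an alkene. One reactant, `CC(=O)[CH:6]=[N+:9]=[N-:8]`, is the diazo compound: a chain of C6, N9 and N8 with a formal positive charge on the inner nitrogen N9, a formal negative charge on the terminal nitrogen N8, and an acetyl group on C6. The other reactant, `C/[CH:2]=[CH:1]/SC`, is the alkene: C1 carries a methylsulfanyl group, C2 carries a methyl group, and these two groups are drawn trans across the double bond. The product, `CS[C@@H:1]1[N:8]=[N:9][C@H:6](C(C)=O)[C@H:2]1C`, is one neutral molecule with a ring of five atoms, in the order C1, N8, N9, C6, C2. Both formal charges are gone from it. The new bond at the terminal nitrogen N8 ends on the sulfur-bearing carbon C1, and the new bond at the acetyl-bearing carbon C6 ends on the methyl-bearing carbon C2. The drawing gives each of the ring carbons C1, C2 and C6 a defined configuration, and neither reactant contains a stereocentre. For both reaction energies the reactant side's energy is taken off the product side's: a difference between the separate, relaxed molecules of the two sides; throughout this class two molecules become one; the geometries, the harmonic frequencies and the energies all come from one level, B3LYP-D3(BJ)/def2-SVP in the gas phase; 298.15 K, every species an ideal gas at 1 atm. The electronic reaction energy of this step, -26.2 kcal/mol, becomes -7.9 kcal/mol in free energy: the correction amounts to +18.3 kcal/mol. The entropy term alone comes to +15.0 kcal/mol: the product is one molecule where two moved and turned freely, and that motion is now vibration; beside the entropy term stands +3.3 kcal/mol of zero-point energy and thermal enthalpy. Whatever the class, over 22,021 computed steps in which two molecules become one, the largest with 28 non-hydrogen atoms, around a median of +18.1 kcal/mol, four in five of the corrections lie from +16.1 kcal/mol to +19.7 kcal/mol; without a class to go by, the estimate is the electronic reaction energy plus 18.1 kcal/mol, give or take 2.0 kcal/mol. The margin is too narrow for some kinds of joining, though, whose correction is only about 15 kcal/mol. +18.4 kcal/mol is the median correction of 719 counted steps of this one class; four in five of them lie from +17.2 kcal/mol to +19.5 kcal/mol; the step told here stands inside that range. To estimate the reaction energy in free energy of a further step of this class, add 18.4 kcal/mol to its electronic reaction energy and allow 1.2 kcal/mol (how far that range reaches from its median); the margins told here describe the correction's spread, not the reaction energy's accuracy. The coarser rule, worked on this step, gives -8.1 kcal/mol where the calculation has -7.9 kcal/mol: 0.2 kcal/mol apart, inside the coarser rule's margin of 2.0 kcal/mol. The class's rule yields -26.2 kcal/mol plus 18.4 kcal/mol, that is -7.8 kcal/mol, and leaves 0.1 kcal/mol to the computed -7.9 kcal/mol: inside the class's margin of 1.2 kcal/mol; on this step the class's rule is the closer of the two.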